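How far apart do two kinds of calculation put the barrier of this step, and what do I allow for on the next one of its class?

Start with the groups at the labelled atoms in the drawing: `COC(=O)c1ccc(/[CH:3]=[CH:6]/[CH2:1][SiH3:7])cc1>>COC(=O)c1ccc([C@H:3]([CH:6]=[CH2:1])[SiH3:7])cc1`. As drawn, from left to right, this step is a 1,3-silyl shift of an allylsilane.

Take the left side atom by atom. C3 carries one hydrogen and a benzene ring, and that ring has a methyl ester group at the position para to C3. C3 is joined by a double bond to C6, which carries one hydrogen, and this double bond is drawn trans. C1 is a methylene carbon, bonded to C6 and to Si7. Si7 carries three hydrogens, and C1 is its only carbon neighbour. The ester group therefore stands on the ring and on none of the reacting atoms; the atoms in play are C3, C6, C1 and Si7.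

Now read across the arrow. Four bonds change in this one step. The Si7-C1 bond breaks, and a new Si7-C3 bond forms. C1-C6 rises to a double bond, and C6-C3 drops to a single bond. The six-membered ring and the ester group are drawn alike on both sides.

In the product, C3 now bears the benzene ring, one hydrogen, C6 and the silyl group, and it is drawn as a stereocentre with a defined configuration. C1 has become the methylene end of a vinyl group, and the silyl group still carries its three hydrogens.

Gas phase, electronic energies, barriers from the reactant at its lowest located minimum; the geometries come from B3LYP-D3(BJ)/def2-SVP. At M06-2X/def2-TZVP this step's barrier is 44.6 kcal/mol, at ωB97M-V/def2-TZVP 46.7 kcal/mol: a move by +2.1 kcal/mol. That move has a median of +1.5 kcal/mol in its class (138 steps computed alike) and runs from +1.1 kcal/mol to +2.0 kcal/mol in eight of ten: this step lies over the upper end of that span. For a next step of this class computed alike: add the class's median to the barrier at M06-2X/def2-TZVP and allow for 0.5 kcal/mol: in eight of ten or more of these steps the sum lay that near the barrier at ωB97M-V/def2-TZVP. For this step the sum did not come within the allowance: 46.1 kcal/mol, 0.6 kcal/mol from its barrier at ωB97M-V/def2-TZVP; with nothing added the two barriers lie 2.1 kcal/mol apart; this step is itself among the 138 steps counted.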